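`C[C@@H:9]1[O:6][C:8](=O)[CH2:5][CH:3]=[C:4]1c1cccc(C(F)(F)F)c1`

Which groups sit at the reacting atoms? C9 carries a methyl group and is bonded to the ring oxygen O6. Its neighbour C4 carries a phenyl ring with a trifluoromethyl group and is joined by a double bond to C3. C8 is the carbonyl carbon of the ester group, and the methylene C5 links it to C3. The molecule holds one six-membered ring besides the phenyl ring.

What happens to that ring? The step runs as `C[C@@H:9]1[O:6][C:8](=O)[CH2:5][CH:3]=[C:4]1c1cccc(C(F)(F)F)c1>>C/[CH:9]=[C:4](/c1cccc(C(F)(F)F)c1)[CH:3]=[CH2:5].O=[C:8]=[O:6]`. C5-C8 and C9-O6 break. C5-C3, C4-C9 and O6-C8 each rise to a double bond, and C3-C4 drops to a single bond. The step drawn here, read from left to right, is a retro-hetero-Diels-Alder loss of carbon dioxide from a 3,6-dihydro-2-pyranone to a diene.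

How high should the climb be, and where should it end? The forecaster reasoned that both single bonds would have to be largely broken before the new carbon-oxygen double bond and the diene conjugation paid back. It thought that the alkene already in the ring should make the climb easier than a saturated retro-ene loss of carbon dioxide. The forecaster expected the products to lie below the reactant. It reasoned that carbon dioxide and a conjugated, aryl-substituted diene should make up for the two broken single bonds.

Now the height of the saddle point. Barriers are counted from the reactant at its lowest located minimum; unless something else is named they are given in electronic energy, in the gas phase, at ωB97M-V/def2-TZVP//B3LYP-D3(BJ)/def2-SVP. The calculation gives a 50.6 kcal/mol barrier in electronic energy above the reactant at its lowest located minimum at ωB97M-V/def2-TZVP//B3LYP-D3(BJ)/def2-SVP in the gas phase. The blind forecast of 36.0 kcal/mol for the barrier in electronic energy above the reactant at its lowest located minimum at ωB97M-V/def2-TZVP//B3LYP-D3(BJ)/def2-SVP in the gas phase lies 14.6 kcal/mol under the calculated value.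

What does the choice of method do to that number? On the geometries optimised at B3LYP-D3(BJ)/def2-SVP, the saddle point's and those of the minima on both sides, the barrier in electronic energy above the reactant at its lowest located minimum in the gas phase comes to 44.5 kcal/mol at B3LYP-D3(BJ)/def2-SVP, 44.4 kcal/mol at B3LYP/6-31G(d), 43.8 kcal/mol at B3LYP-D3(BJ)/6-31G(d), 53.5 kcal/mol at M06-2X/6-31G(d) and 50.6 kcal/mol at ωB97M-V/def2-TZVP. Taking the geometry's own level as the reference, going from B3LYP-D3(BJ)/def2-SVP to B3LYP/6-31G(d)//B3LYP-D3(BJ)/def2-SVP, in electronic energy in the gas phase, moves the barrier, counted from the reactant at its lowest located minimum, by 0.1 kcal/mol, which counts as about the same. In the second comparison, going from B3LYP-D3(BJ)/def2-SVP to B3LYP-D3(BJ)/6-31G(d)//B3LYP-D3(BJ)/def2-SVP, in electronic energy in the gas phase, moves the barrier, counted from the reactant at its lowest located minimum, by 0.8 kcal/mol, which counts as about the same. In the third, going from B3LYP-D3(BJ)/def2-SVP to M06-2X/6-31G(d)//B3LYP-D3(BJ)/def2-SVP, in electronic energy in the gas phase, raises the barrier, counted from the reactant at its lowest located minimum, by 9.0 kcal/mol.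

What does a surrounding continuum do? Going from the gas phase to a conductor-like polarizable continuum model of toluene at B3LYP-D3(BJ)/def2-SVP, in electronic energy, moves the barrier, counted from the reactant at its lowest located minimum, by 0.8 kcal/mol, which counts as about the same. With the second model of that solvent, going from the gas phase to the SMD (solvation model based on density) continuum model of toluene at B3LYP-D3(BJ)/def2-SVP, in electronic energy, moves the barrier, counted from the reactant at its lowest located minimum, by 0.6 kcal/mol, which counts as about the same. Turning to the other solvent, going from the gas phase to a conductor-like polarizable continuum model of acetonitrile at B3LYP-D3(BJ)/def2-SVP, in electronic energy, lowers the barrier, counted from the reactant at its lowest located minimum, by 1.6 kcal/mol. Its second model completes the series: going from the gas phase to the SMD (solvation model based on density) continuum model of acetonitrile at B3LYP-D3(BJ)/def2-SVP, in electronic energy, lowers the barrier, counted from the reactant at its lowest located minimum, by 1.3 kcal/mol.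

Where does the step lead? The path ends with a reaction energy in electronic energy between the minima at the two ends of the path at ωB97M-V/def2-TZVP//B3LYP-D3(BJ)/def2-SVP in the gas phase that comes to 3.1 kcal/mol. The same path also has a reaction energy in electronic energy between the minima at the two ends of the path at B3LYP-D3(BJ)/def2-SVP in the gas phase that comes to 2.4 kcal/mol. The separated products give a reaction energy in electronic energy between the separate, relaxed molecules of the two sides at ωB97M-V/def2-TZVP//B3LYP-D3(BJ)/def2-SVP in the gas phase that comes to 4.8 kcal/mol. On the energy balance, the blind forecast of -6.0 kcal/mol for the reaction energy in electronic energy between the separate, relaxed molecules of the two sides at ωB97M-V/def2-TZVP//B3LYP-D3(BJ)/def2-SVP in the gas phase lies 10.8 kcal/mol under the calculated value.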